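Step to keep in mind: `CN[C:7](=[O:3])[CH2:6]O>>CN[C-:7]=[O+:3][CH2:6]O`. Reading the left side, the reacting atoms are the amide carbon C7, its carbonyl oxygen O3 and the methylene carbon C6 next door. C7 carries a methylamino group, O3 is double-bonded to C7, and C6 carries a hydroxyl group and two hydrogens. Sorted by what happens to the bonds, this step stands with steps that start from one molecule, from two public data sets, recomputed alike, in which likewise a carbon-oxygen bond forms and a carbon-carbon bond breaks. The class takes in which changing bonds share an atom and leaves out all else in a structure; in size the members go up to 9 non-hydrogen atoms. The reactant `CN[C:7](=[O:3])[CH2:6]O` is a small secondary amide, uncharged as drawn. The carbon that changes partner is C6: C7-C6 breaks and O3-C6 forms, so C6 passes from the carbonyl carbon onto the carbonyl oxygen of the same molecule. At the saddle point C7, O3 and C6 form a ring of three atoms. In the product `CN[C-:7]=[O+:3][CH2:6]O` the new O3-C6 bond gives O3 a carbon neighbour on each side, C7 and C6, and a formal positive charge. C7, with its carbon neighbour lost, is bonded to the nitrogen and O3, carries no hydrogen and bears a formal negative charge. The two formal charges stand on adjacent atoms, and the drawing as a whole stays neutral. Counted from the minimum at the reactant end of the path: electronic energies, gas phase, geometries from B3LYP-D3(BJ)/def2-SVP throughout. This step's barrier is 96.0 kcal/mol at B3LYP/def2-SVP and 96.6 kcal/mol at B3LYP-D3(BJ)/def2-SVP: it moves by +0.6 kcal/mol. Of its class 46 steps are computed alike: for them that move has a median of +0.4 kcal/mol, and eight of ten lie between -0.1 kcal/mol and +0.8 kcal/mol: this step lies inside that span. In the median the class hardly moves, by +0.4 kcal/mol: what matters is the allowance; for a next step computed alike expect the barrier at B3LYP-D3(BJ)/def2-SVP within 0.5 kcal/mol of its barrier at B3LYP/def2-SVP plus the class's median: of the steps counted, eight of ten or more bear that out. 0.6 kcal/mol is this step's miss with nothing added, 0.2 kcal/mol its miss with the median added (96.0 kcal/mol gives 96.4 kcal/mol, against 96.6 kcal/mol at B3LYP-D3(BJ)/def2-SVP); the second is within the allowance. This step is one of the 46 steps counted.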